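`O=[C:2]=[CH:4]F.CCC(C)=[C:5]=[O:6]`

C4-C5 and C2-O6 are the bonds that have to be made in `O=[C:2]=[CH:4]F.CCC(C)=[C:5]=[O:6]>>CC/C(C)=[C:5]1/[C@H:4](F)[C:2](=O)[O:6]1`, and C4-C2 and C5-O6 are the double bonds that have to give up one bond order each.

The step drawn here, read from left to right, is a [2+2] cycloaddition of two ketenes to a 4-alkylidene beta-lactone (the diketene type).

What are the two molecules? The left-hand one, `O=[C:2]=[CH:4]F`, is fluoroketene: C2 stands between its oxygen and C4, with a double bond on each side. C4 carries one hydrogen and one fluorine. The right-hand one, `CCC(C)=[C:5]=[O:6]`, is ethylmethylketene: O6 is doubly bonded to C5, and C5 is doubly bonded to an unlabelled carbon that carries a methyl group and an ethyl group. That double bond stands on both sides of the arrow.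

Which atoms meet? From fluoroketene come C4 and C2, the two carbons of its carbon-carbon double bond. From ethylmethylketene come C5 and O6, the two atoms of its carbon-oxygen double bond. C4 bonds to C5, and C2 bonds to O6. The oxygen on C2 gains no new bond.

What becomes of the two double bonds? C4-C2 drops to a single bond, and C5-O6 drops to a single bond. No atom leaves either molecule.

What is new in `CC/C(C)=[C:5]1\[O:6][C:2](=O)[C@H:4]1F`? A four-membered ring of C5, C4, C2 and O6 is closed. C4 is now a stereocentre bearing its hydrogen and fluorine, C2 keeps its carbonyl oxygen, O6 is the ring oxygen, and C5 bears the alkylidene double bond outside the ring.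

Gas phase, electronic energies, barriers from the separated molecules; the geometries come from B3LYP-D3(BJ)/def2-SVP.

Between B3LYP/def2-SVP and B3LYP-D3(BJ)/def2-SVP this step's barrier moves by -4.8 kcal/mol: from 16.8 kcal/mol to 12.0 kcal/mol.

That move has a median of -6.1 kcal/mol in its class (266 steps computed alike) and runs from -7.6 kcal/mol to -4.8 kcal/mol in eight of ten: this step lies at the upper edge of that span.

In eight of ten or more of these steps the class's median, added to the barrier at B3LYP/def2-SVP, gave the barrier at B3LYP-D3(BJ)/def2-SVP to within 1.5 kcal/mol: on a next step of the class computed alike allow for that much.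

Tried on this step: 10.7 kcal/mol expected, 12.0 kcal/mol found at B3LYP-D3(BJ)/def2-SVP: off by 1.3 kcal/mol, inside the allowance.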